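`CC(=O)[C:1]#[N+:2][O-:8].CC(C)(C)[C:6]#[C:3]C`

The bonds to be made are C1-C3 and O8-C6, and the reaction as drawn is `CC(=O)[C:1]#[N+:2][O-:8].CC(C)(C)[C:6]#[C:3]C>>CC(=O)[c:1]1[n:2][o:8][c:6](C(C)(C)C)[c:3]1C`.

As drawn, from left to right, this step is a 1,3-dipolar cycloaddition of a nitrile oxide to an alkyne.

Which atoms does the nitrile oxide bring? In `CC(=O)[C:1]#[N+:2][O-:8]` the chain runs C1, N2, O8. C1 is triple-bonded to N2 and carries an acetyl group; N2 bears the formal positive charge and O8 the formal negative charge.

And the alkyne? In `C[C:3]#[C:6]C(C)(C)C` the triple bond joins C3 and C6. C3 carries a methyl group and C6 a tert-butyl group.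

Does any bond have to break? None does as drawn: the triple bonds C1-N2 and C3-C6 each keep their two atoms joined, as ring bonds of the product.

What shape do the reacting atoms take on the way? At the saddle point they form a ring of five atoms.

What is new in `CC(=O)[c:1]1[n:2][o:8][c:6](C(C)(C)C)[c:3]1C`? It has a five-membered isoxazole ring, closed by C1-C3 and O8-C6, and the formal charges are gone. C1 bears the acetyl group, C3 the methyl group, and C6 the tert-butyl group and O8.

Counted from the complex of the two partners: electronic energies, gas phase, geometries from B3LYP-D3(BJ)/def2-SVP throughout.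

From M06-2X/def2-TZVP to ωB97M-V/def2-TZVP this step's barrier goes from 21.9 kcal/mol to 19.9 kcal/mol: by -2.0 kcal/mol.

Its class, 37 steps computed alike, has a median of -2.2 kcal/mol for that change, with eight of ten from -3.4 kcal/mol to -1.4 kcal/mol: this step lies inside that span.

Take what M06-2X/def2-TZVP gives for the barrier of a next step computed alike, add the class's median, and the result estimates the ωB97M-V/def2-TZVP barrier within an allowance of 1.2 kcal/mol: in eight of ten cases or more a counted step stayed within the allowance.

With no median added, this step's two barriers, 21.9 kcal/mol and 19.9 kcal/mol, are 2.0 kcal/mol apart; after the median is added the sum, 19.7 kcal/mol, stands 0.2 kcal/mol away, within the allowance.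

This step is itself among the 37 steps counted.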